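`CO[c:9]1[cH:2][cH:6]o[cH:1]1.CCC(=O)/[CH:3]=[CH:8]\C`

I start with the ring of six reacting atoms: C1, C9, C2, C6, C8, C3, and back to C1. Here is the step as drawn: `CO[c:9]1[cH:2][cH:6]o[cH:1]1.CCC(=O)/[CH:3]=[CH:8]\C>>CCC(=O)[C@H:3]1[C@@H:1]2O[C@@H:6]([CH:2]=[C:9]2OC)[C@H:8]1C`.

As drawn, from left to right, this step is a Diels-Alder reaction.

I read the left side. One partner is a five-membered ring with one oxygen, and that oxygen is bonded to C1 and C6. A methoxy group sits on C9. The other partner has the double bond C8-C3, with a propanoyl group on C3 and a methyl group on C8. I pair the ends: C1 meets C3, and C6 meets C8.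

Two bonds form, C1-C3 and C6-C8. C6-C2 drops to a single bond. C9-C1 drops to a single bond. C2-C9 rises to a double bond, and the methoxy group stays on C9. C8-C3 drops to a single bond. The ring oxygen stays on C1 and C6, so it ends up as a bridge.

The saddle point in the calculation is endo, with the propanoyl group as reference, and that group's carbonyl is s-cis to the double bond C8-C3.

Now my questions. How high is the barrier of this one saddle point? How does that number move with the level of theory? Where does the step end?

I fix my terms now. Unless something else is named, barriers are counted from the separated molecules and given in electronic energy, in the gas phase, at ωB97M-V/def2-TZVP//B3LYP-D3(BJ)/def2-SVP.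

The calculation arrives at a barrier that comes to 15.0 kcal/mol above the separated molecules, in electronic energy at ωB97M-V/def2-TZVP//B3LYP-D3(BJ)/def2-SVP in the gas phase.

Next I take the level of theory, and I lay the values side by side. Keeping the structures of the saddle point and of the minima on both sides as B3LYP-D3(BJ)/def2-SVP gave them, the barrier in electronic energy above the separated molecules in the gas phase is 9.8 kcal/mol at B3LYP-D3(BJ)/def2-SVP, 12.6 kcal/mol at M06-2X/6-311+G(d,p), 11.2 kcal/mol at M06-2X/6-31G(d), 14.6 kcal/mol at ωB97X-D/6-311+G(d,p) and 15.0 kcal/mol at ωB97M-V/def2-TZVP.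

I go through the shifts one at a time, each against the level that made the geometry. From B3LYP-D3(BJ)/def2-SVP to M06-2X/6-31G(d)//B3LYP-D3(BJ)/def2-SVP the barrier, counted from the separated molecules, rises by 1.4 kcal/mol; both barriers are in electronic energy in the gas phase.

I take the same functional with the other basis set. From B3LYP-D3(BJ)/def2-SVP to M06-2X/6-311+G(d,p)//B3LYP-D3(BJ)/def2-SVP the barrier, counted from the separated molecules, rises by 2.8 kcal/mol; both barriers are in electronic energy in the gas phase.

One shift remains. From B3LYP-D3(BJ)/def2-SVP to ωB97X-D/6-311+G(d,p)//B3LYP-D3(BJ)/def2-SVP the barrier, counted from the separated molecules, rises by 4.8 kcal/mol; both barriers are in electronic energy in the gas phase.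

That leaves the end of the path.

The geometry's own level yields a -4.7 kcal/mol reaction energy between the minima at the two ends of the path, in electronic energy at B3LYP-D3(BJ)/def2-SVP in the gas phase.

The step ends with a -12.4 kcal/mol reaction energy between the minima at the two ends of the path, in electronic energy at ωB97M-V/def2-TZVP//B3LYP-D3(BJ)/def2-SVP in the gas phase.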